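`CC[N+:3](=[CH2:5])[O-:8].C[C:1]#[CH:4]`

The question: what does exchanging the ethyl group on N3 for an allyl group do to the step `CC[N+:3](=[CH2:5])[O-:8].C[C:1]#[CH:4]>>CC[N:3]1[CH2:5][C:1](C)=[CH:4][O:8]1`, whose allyl counterpart is `C=CC[N+:3](=[CH2:5])[O-:8].C[C:1]#[CH:4]>>C=CC[N:3]1[CH2:5][C:1](C)=[CH:4][O:8]1`?

As drawn, `[CH2:5]=[N+:3]([O-:8])CC` and `C=CC[N+:3](=[CH2:5])[O-:8]` differ only in the group on N3, and both meet the same alkyne, `[CH:4]#[C:1]C`. N3 carries a positive formal charge, a double bond to C5 and a single bond to O8, and O8 carries the negative formal charge. In the alkyne, C1 bears a methyl group and C4 bears a hydrogen. C5-C1 forms and O8-C4 forms, and the drawn product has a ring of five atoms: N3, C5, C1, C4 and O8. C5-N3 drops to a single bond, and C1-C4 drops from a triple to a double bond. N3 gains no new bond and stays joined to both C5 and O8. The varied group therefore stands on an atom of the ring that gains no bond, right next to the two atoms of that fragment, C5 and O8, that do. The allyl group brings a carbon-carbon double bond of its own, one carbon away from N3, and that double bond takes part in none of the drawn bond changes.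

Two matters are open. What happens to the barrier? And does the exchange reach the reacting atoms at the transition state?

What follows is electronic energy at ωB97M-V/def2-TZVP on geometries from B3LYP-D3(BJ)/def2-SVP in the gas phase wherever nothing else is named, with each barrier counted from the separated molecules. For the exchange of ethyl for allyl, going from the ethyl member to the allyl member lowers the barrier in electronic energy above the separated molecules at ωB97M-V/def2-TZVP//B3LYP-D3(BJ)/def2-SVP in the gas phase by 1.6 kcal/mol, from 16.7 kcal/mol to 15.1 kcal/mol.

Now the transition states, where the reacting atoms form a ring of five atoms. For this part, the bond orders are of Wiberg's kind, in the IAO basis and the charges are IAO charges, at B3LYP-D3(BJ)/def2-SVP. Where on the path does each member's saddle point stand? In the calculation, the transition state is early in both members. The group sits next to C5 and O8, the atoms that take up the new bonds C5-C1 and O8-C4. How far have these two bonds come, how evenly do they change, and what charges sit on C5, O8, C1 and C4? The two members are about the same in the mean share of their change in bond order that the two forming bonds have made, the charge on C5, the charge on O8, the charge on C1, the charge on C4 and the synchronicity, all at the transition state.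

Where does the step end? The reaction energy in electronic energy between the separate, relaxed molecules of the two sides at ωB97M-V/def2-TZVP//B3LYP-D3(BJ)/def2-SVP in the gas phase for the ethyl member, -48.0 kcal/mol, and that for the allyl member, -48.8 kcal/mol, are about the same.

The method that gave the geometries has its own numbers, and there the barrier in electronic energy above the separated molecules at B3LYP-D3(BJ)/def2-SVP in the gas phase for the ethyl member, 12.0 kcal/mol, is higher than that for the allyl member, 10.3 kcal/mol.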